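The reactant `CS[C:3]([O:6][CH2:7][CH2:1]C)=[S:9]` carries a propyl chain on oxygen O6. O6 is bonded to the methylene carbon C7 and to C3. C3 bears a methylthio group and is drawn with a double bond to sulfur S9. Next to C7 sits C1, which holds a methyl group and the hydrogen H1.

Which bonds must change to give `[CH2:7]=[CH:1]C` and `CS[C:3](=[O:6])[SH:9]`? H1-S9 forms. H1-C1 breaks and C7-O6 breaks. C1-C7 rises to a double bond and O6-C3 rises to a double bond, while C3-S9 drops to a single bond. The atoms C1, C7, O6, C3, S9 and H1 make up a ring of six in the transition state.

What would one expect from the structures alone? The forecaster pictured a cyclic elimination with no intermediate, so it expected a path without a stop on the way. The forecaster reasoned that the hydrogen transfer should be the more advanced motion, and that the carbon-oxygen bond would stretch and give way afterwards as the carbonyl group appears. The forecaster judged that the saddle point would sit midway along the bond changes. On the height, the forecaster reasoned that the thiocarbonyl sulfur should accept the hydrogen readily, that the methylthio group would help, and that the oxygen would profit from becoming part of a carbonyl group. It therefore expected a climb below that of an acetate pyrolysis.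

Two conventions are needed for the walk along the path. For the energies, unless something else is named, an energy here is an electronic energy at B3LYP-D3(BJ)/def2-SVP in the gas phase, and a barrier is counted from the minimum at the reactant end of the path. For the bonds, by bond order is meant the Wiberg bond order in the IAO basis, by charge the IAO charge.

Where do the atoms stand at the reactant end of the stretch? The things to look at are the distance from H1 to the sulfur and the length of the bond from C7 to the oxygen. The calculation gives that at 2% of the stretch of the path in which the bonds change the electronic energy at B3LYP-D3(BJ)/def2-SVP in the gas phase is 20.3 kcal/mol above the minimum at the reactant end of the path, with H1-S9 at 2.23 Å (bond order 0.05), H1-C1 at 1.10 Å (0.89), C7-O6 at 1.54 Å (0.83).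

Where is the top? According to the calculation, the transition state lies at 58% of the stretch of the path in which the bonds change. On its position: the blind forecast that the transition state would be central holds: judged by how far the bond changes have come, the transition state is central.

How high is the top? The calculation gives a barrier of 39.6 kcal/mol in electronic energy above the minimum at the reactant end of the path at B3LYP-D3(BJ)/def2-SVP in the gas phase. Energies on the same geometries with the second functional give a barrier of 45.2 kcal/mol in electronic energy above the minimum at the reactant end of the path at ωB97M-V/def2-TZVP//B3LYP-D3(BJ)/def2-SVP in the gas phase. On the height: the blind forecast of 34.0 kcal/mol for the barrier in electronic energy above the minimum at the reactant end of the path at B3LYP-D3(BJ)/def2-SVP in the gas phase came out 5.6 kcal/mol too low.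

How do the three bonds that form or break stand at the saddle point? There, at the transition state, H1-C1 is less advanced than C7-O6, and at the transition state, H1-S9 is less advanced than C7-O6. The midpoints of the changes can be located as well: C7-O6 is half changed at 48% of the stretch of the path in which the bonds change, while H1-C1 is half changed at 64% of that stretch. On the sequence: the blind forecast that H1-C1 would change before C7-O6 along the path has the numbers leaning against it: they put C7-O6 ahead, though not by enough on every measure for a firm call.

Does the path pause anywhere between the two ends? On its shape: the forecast that the path would run in one stage holds: the path runs in one stage.

What remains is the product end, where the question is whether H1 now belongs to the sulfur and what separates C7 from O6. The calculation gives that at 98% of the stretch of the path in which the bonds change the electronic energy at B3LYP-D3(BJ)/def2-SVP in the gas phase is 23.3 kcal/mol above the minimum at the reactant end of the path, with H1-S9 at 1.36 Å (bond order 0.89), H1-C1 at 1.91 Å (0.07), C7-O6 at 2.31 Å (0.05).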